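Two bonds have to be made in `Br[C:1]([CH:2]=[CH2:5])=[CH2:9].N#Cc1ccc(C[CH:3]=[O:6])cc1>>N#Cc1ccc(C[C@H:3]2[CH2:9][C:1](Br)=[CH:2][CH2:5][O:6]2)cc1`: C9-C3 and C5-O6. Around them the drawing shifts: C3-O6 drops to a single bond, C9-C1 drops to a single bond, C2-C5 drops to a single bond, and C1-C2 rises to a double bond. So the two ends of the diene, C9 and C5, close onto the carbon and the oxygen of the aldehyde, with the bromine staying on C1. The drawn product holds a ring of six atoms.

Now let us write the partners side by side. The diene `C=CC(=C)Br` stays the same throughout. The aldehyde is `N#Cc1ccc(C[CH:3]=[O:6])cc1` in the 4-cyanophenyl member and `[O:6]=[CH:3]CCc1ccccc1` in the benzyl member. In both, C3 carries a methylene, and that methylene carries the group we vary: 4-cyanophenyl in one, benzyl in the other. The methylene is next to C3, an atom that gains a bond; the varied group sits further off, bonded to none of the reacting atoms.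

What does this change do to the barrier? Does it reach the two new bonds at all, and if it does, which of them?

We settle the convention for the board: energies are given in electronic energy at ωB97M-V/def2-TZVP//B3LYP-D3(BJ)/def2-SVP in the gas phase and a barrier is counted from the separated molecules, unless something else is named. Each member's transition state is the exo one; the endo paths are not compared here. For this pair, from the benzyl member to the 4-cyanophenyl member the barrier in electronic energy above the separated molecules at ωB97M-V/def2-TZVP//B3LYP-D3(BJ)/def2-SVP in the gas phase goes down by 3.8 kcal/mol, from 26.9 kcal/mol to 23.1 kcal/mol.

Now we go to the two saddle points and read them side by side. The charges are IAO charges and the bond orders are of Wiberg's kind, in the IAO basis, at B3LYP-D3(BJ)/def2-SVP. The varied group hangs off the methylene on C3. Our next questions go to C9-C3, then to C5-O6. How far have the two bonds come in each member, and what charge sits on C9, C5, C3 and O6? The two members are about the same in the mean share of their change in bond order that the two forming bonds have made, the charge on C9, the charge on C5, the charge on C3 and the charge on O6, all at the transition state.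

Where on the path do the saddle points stand? The transition state is central in both members. Which of the two new bonds has come further in the cyano compound? At the transition state of the 4-cyanophenyl member, C9-C3 is further along than C5-O6. How evenly do the two bonds change in each member? The synchronicity at the transition state of the 4-cyanophenyl member, 0.81, is smaller than that at the transition state of the benzyl member, 0.88.

Where does the step end? The two paths arrive at `N#Cc1ccc(C[C@H]2CC(Br)=CCO2)cc1` and `BrC1=CCO[C@H](CCc2ccccc2)C1`, and the reaction energy in electronic energy between the separate, relaxed molecules of the two sides at ωB97M-V/def2-TZVP//B3LYP-D3(BJ)/def2-SVP in the gas phase for the benzyl member, -30.0 kcal/mol, and that for the 4-cyanophenyl member, -30.4 kcal/mol, are about the same.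

Last, we go back to the barriers and read them at the level that gave the geometries. The barrier in electronic energy above the separated molecules at B3LYP-D3(BJ)/def2-SVP in the gas phase for the 4-cyanophenyl member, 17.0 kcal/mol, is lower than that for the benzyl member, 21.2 kcal/mol.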